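`CCC[C-:9]([C:4](C)=[CH2:3])[N+:1](C)=[CH2:7]>>CCC[C:9]1=[C:4](C)[CH2:3][CH2:7][N:1]1C`

`C[C:4](=[CH2:3])[C-:9](C#N)[N+:1](C)=[CH2:7]>>C[C:4]1=[C:9](C#N)[N:1](C)[CH2:7][CH2:3]1`

Read from left to right, both reactions drawn here are of one class: each is a 1,5-electrocyclisation of a C-vinyl azomethine ylide.

The single change between the two structures is the group on C9: the propyl member carries a propyl group there, the cyano member a cyano group. Everything else is drawn alike. Each reactant is an open chain running C3, C4, C9, N1, C7. C3 is a methylene end, double-bonded to C4, which carries a methyl group. C4 is bonded to C9, the carbon with the formal negative charge. C9 is bonded to N1, which has the formal positive charge, a methyl group and a double bond to C7, the other methylene end. In both reactions the two methylene ends join: C7-C3 forms, and no bond breaks. C4-C3 drops to a single bond, N1-C7 drops to a single bond, and C9-C4 rises to a double bond. The changed group sits on C9, which takes no part in the new bond but is one end of C9-C4. It stands two bonds from C3 and two bonds from C7. Each product is neutral and holds a five-membered ring with one nitrogen in it. The ring carries a methyl group on the nitrogen, a methyl group on one carbon of its double bond, and the propyl or cyano group on the other.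

The kind of energy and the level stay the same throughout: electronic energy, at B3LYP-D3(BJ)/def2-SVP; no structure is optimised anew in the solvent model: the geometries are the gas-phase ones; gaps of 1.0 kcal/mol or less are left uncalled; either member's barrier starts from the reactant at its lowest located minimum.

For the propyl member the barrier in the gas phase is 8.8 kcal/mol, for the cyano member it is 12.4 kcal/mol: the two lie 3.6 kcal/mol apart, and the propyl member has the lower barrier.

The propyl member comes to a barrier of 7.8 kcal/mol in a conductor-like polarizable continuum model of acetonitrile, the cyano member to one of 14.1 kcal/mol: the propyl member has the lower barrier, by 6.3 kcal/mol.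

Between the gas phase and the conductor-like model of acetonitrile the two barriers move by -1.0 kcal/mol (the propyl member) and +1.7 kcal/mol (the cyano member): the gap (the cyano member's barrier less the propyl member's) goes from +3.6 kcal/mol to +6.3 kcal/mol and so moves by 2.7 kcal/mol.

With 141 pairs of 99 reactions of this class counted, by size, the median move is 0.3 kcal/mol for a barrier and 0.3 kcal/mol for a gap, and eight gaps of ten move by 0.9 kcal/mol or less; where the gap is called in the gas phase, in 72 pairs, the order holds in the conductor-like model of acetonitrile in 54, turns in none and is too close to call in 18; this pair is one of those counted.

Should a further pair of this class come up, the gap in the conductor-like model of acetonitrile is estimated as the gap in the gas phase, plus or minus 0.9 kcal/mol in eight cases of ten; a barrier's own median move, 0.3 kcal/mol, does not exceed a gap's 0.3 kcal/mol; these numbers are on the change of medium alone, not on how true the continuum model is.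

With 2.7 kcal/mol, the move of this pair's gap lies beyond the allowance of 0.9 kcal/mol; the propyl member has the lower barrier in the gas phase and in the conductor-like model of acetonitrile alike: the order holds.

How often such an estimate holds was counted on some computed cases of the class; for further cases it may hold less often.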